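`NC(=O)[C:9]([O:4][C:6](=O)O)=[CH2:3]`

An amide group and the double bond to the methylene end C3 sit on C9, and O4 bridges C9 to C6, in the reaction `NC(=O)[C:9]([O:4][C:6](=O)O)=[CH2:3]>>NC(=O)[C:9](=[O:4])[CH2:3][C:6](=O)O`. A carbon-carbon bond forms, a carbon-oxygen bond breaks, a carbon-oxygen single bond becomes a double bond and a carbon-carbon double bond becomes a single bond: this pattern the step shares with the other members of its class, steps that start from one molecule, all from a public data set, all recomputed at one level. The sorting looks at the changing bonds and at which of them share an atom, at nothing beyond in the molecule; the members hold up to 10 non-hydrogen atoms.

The reactant is one open-chain molecule. C9 bears no hydrogen; its three neighbours are the amide carbonyl carbon, O4 and C3. The amide nitrogen carries two hydrogens, and C3 carries two hydrogens as well. C6 carries a carbonyl oxygen and a hydroxyl group, so the unit on O4 is a carbonic acid half-ester. In this step, C6 passes from O4 to C3: C3-C6 forms and C6-O4 breaks. C9-O4 rises to a double bond, and C3-C9 drops to a single bond. At the saddle point, C3, C6, O4 and C9 form a ring of four atoms. What is new in the product is a ketone at C9, standing between the amide group and C3, and a carbon-carbon bond from the methylene carbon C3 to C6, which now heads a carboxylic acid group.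

The two barriers told here count from the minimum at the reactant end of the path; in this class one molecule passes through the saddle point; all at B3LYP-D3(BJ)/def2-SVP in the gas phase, the geometries and harmonic frequencies too. Vibrations keep half a quantum each even at absolute zero: the zero-point energy; its change on the way to the saddle point goes into the barrier. This step's barrier: 55.7 kcal/mol in electronic energy, 53.4 kcal/mol with zero-point energy; the correction is -2.3 kcal/mol. 79 steps counted for the class: a median correction of -2.3 kcal/mol, four in five between -3.1 kcal/mol and -1.4 kcal/mol; this step's correction lies inside that range. Taking 2.3 kcal/mol off the electronic barrier of each of these steps gave the one with zero-point energy to within 0.9 kcal/mol in at least four cases in five: the margin to keep. For this step the median correction gives 53.4 kcal/mol, the computed barrier 53.4 kcal/mol: a gap of 0.0 kcal/mol, inside the margin.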